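The structures set out the case. In `O[C:2](O)([OH:10])[CH2:1][CH3:4]`, C2 carries three hydroxyl groups, one of them O10-H10, and an ethyl chain: the methylene carbon C1 links C2 to C4, the methyl carbon that bears H4. In `CC[CH:5]=[O:7]`, the carbonyl carbon C5 carries an ethyl group and a hydrogen and is double-bonded to O7.

The reaction as drawn is `CC[CH:5]=[O:7].O[C:2](O)([OH:10])[CH2:1][CH3:4]>>O[C:2](O)=[O:10].[CH2:4]=[CH2:1].CC[CH2:5][OH:7]`. Two bonds form, H4-C5 and H10-O7, and three break, C4-H4, C2-C1 and O10-H10. C1-C4 rises to a double bond, and so does C2-O10, while C5-O7 drops to a single bond. One step thus turns two molecules into three.

The saddle point and the minima on both sides were optimised at B3LYP-D3(BJ)/def2-SVP in the gas phase, and at the saddle point the reacting atoms form a ring of eight atoms. Every other level discussed here is a single point on those geometries. The discussion concerns these levels and this one saddle point. How high is the barrier to this reorganisation, and what is the energy difference between the two sides? By how many kilocalories does each answer differ from one level to the next?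

Energies are given in electronic energy at B3LYP-D3(BJ)/def2-SVP in the gas phase, unless something else is named, and a barrier is counted from the separated molecules. The calculation places in the path of the step a barrier in electronic energy above the separated molecules at B3LYP-D3(BJ)/def2-SVP in the gas phase that comes to 59.7 kcal/mol. Between the two sides of the reaction stands a reaction energy in electronic energy between the separate, relaxed molecules of the two sides at B3LYP-D3(BJ)/def2-SVP in the gas phase that comes to 13.2 kcal/mol.

The series continues with the dispersion term taken away. For the saddle point the calculation returns a barrier in electronic energy above the separated molecules at B3LYP/def2-SVP//B3LYP-D3(BJ)/def2-SVP in the gas phase that comes to 65.4 kcal/mol. For the two sides it yields a reaction energy in electronic energy between the separate, relaxed molecules of the two sides at B3LYP/def2-SVP//B3LYP-D3(BJ)/def2-SVP in the gas phase that comes to 9.5 kcal/mol. At B3LYP-D3(BJ)/def2-SVP, in electronic energy, the D3(BJ) dispersion term lowers the barrier, counted from the separated molecules, by 5.7 kcal/mol.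

The last entry in the series has another name for both its method and its basis set. The saddle point now carries a barrier in electronic energy above the separated molecules at M06-2X/def2-TZVP//B3LYP-D3(BJ)/def2-SVP in the gas phase that comes to 70.5 kcal/mol. The two sides of the reaction are separated by a reaction energy in electronic energy between the separate, relaxed molecules of the two sides at M06-2X/def2-TZVP//B3LYP-D3(BJ)/def2-SVP in the gas phase that comes to 12.2 kcal/mol. Going from B3LYP-D3(BJ)/def2-SVP to M06-2X/def2-TZVP//B3LYP-D3(BJ)/def2-SVP, in electronic energy in the gas phase, raises the barrier, counted from the separated molecules, by 10.8 kcal/mol.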